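`N#C[C:7]#[N+:2][O-:4].CC(C)/[CH:8]=[CH:3]/[N+](=O)[O-]`

Let us start with the bonds. Two new bonds close between the partners: C7-C8 forms and O4-C3 forms. We draw `N#C[C:7]#[N+:2][O-:4]` on the left, a linear chain in which C7 carries a cyano group and is triply bonded to N2, with N2 bearing a positive and O4 a negative formal charge. On the right we draw `CC(C)/[CH:8]=[CH:3]/[N+](=O)[O-]`, where C8 carries the isopropyl group and C3 the nitro group across the double bond. In the product `CC(C)[C@H:8]1[C:7](C#N)=[N:2][O:4][C@@H:3]1[N+](=O)[O-]` C7-N2 drops to a double bond and C8-C3 drops to a single bond. C7 ends up next to the carbon with the isopropyl group, and O4 next to the carbon with the nitro group. At the saddle point the reacting atoms form a ring of five atoms: C7, N2, O4, C3 and C8.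

The saddle point and the minima on both sides of it are optimised at B3LYP-D3(BJ)/def2-SVP in the gas phase; each further level is a single point on those structures. What we want to know is this: how high is the barrier at the geometry's own level, and what does each of the remaining levels make of the same step? Before any energy goes on the board we fix the convention: barriers are counted from the separated molecules; unless something else is named they are given in electronic energy, in the gas phase, at B3LYP-D3(BJ)/def2-SVP.

We go through the levels by name, one after another, and for this cycloaddition the barrier in electronic energy above the separated molecules in the gas phase, always with the saddle point and the minima on both sides as optimised at B3LYP-D3(BJ)/def2-SVP, comes to 10.1 kcal/mol at B3LYP-D3(BJ)/def2-SVP, 16.3 kcal/mol at B3LYP/6-31G(d), 18.2 kcal/mol at B3LYP/def2-SVP, 13.0 kcal/mol at M06-2X/6-31G(d), 17.0 kcal/mol at M06-2X/def2-TZVP and 14.4 kcal/mol at ωB97X-D/6-311+G(d,p).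

Next we write the reaction energies at two of these levels. At the geometry's own level we find a reaction energy in electronic energy between the separate, relaxed molecules of the two sides at B3LYP-D3(BJ)/def2-SVP in the gas phase that comes to -40.3 kcal/mol. The single point of another level yields a reaction energy in electronic energy between the separate, relaxed molecules of the two sides at M06-2X/def2-TZVP//B3LYP-D3(BJ)/def2-SVP in the gas phase that comes to -46.5 kcal/mol.

Now the shifts of the barrier against the geometry's own level, in the same order of names. To begin, in electronic energy in the gas phase, the change from B3LYP-D3(BJ)/def2-SVP to B3LYP/6-31G(d)//B3LYP-D3(BJ)/def2-SVP raises the barrier, counted from the separated molecules, by 6.2 kcal/mol. With the dispersion term taken by itself, at B3LYP-D3(BJ)/def2-SVP, in electronic energy, the D3(BJ) dispersion term lowers the barrier, counted from the separated molecules, by 8.1 kcal/mol. Then, in electronic energy in the gas phase, the change from B3LYP-D3(BJ)/def2-SVP to M06-2X/6-31G(d)//B3LYP-D3(BJ)/def2-SVP raises the barrier, counted from the separated molecules, by 2.9 kcal/mol. With the next basis set, in electronic energy in the gas phase, the change from B3LYP-D3(BJ)/def2-SVP to M06-2X/def2-TZVP//B3LYP-D3(BJ)/def2-SVP raises the barrier, counted from the separated molecules, by 6.9 kcal/mol. Finally, in electronic energy in the gas phase, the change from B3LYP-D3(BJ)/def2-SVP to ωB97X-D/6-311+G(d,p)//B3LYP-D3(BJ)/def2-SVP raises the barrier, counted from the separated molecules, by 4.3 kcal/mol.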